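How does this four-membered ring come open, and how high is the climb on the way?

Let us take it slowly, and start with what sits on the ring in `C[Si](C)(C)[C@:4]1(C)[C:7](C)=[CH:8][C:9]1=O>>C[Si](C)(C)/[C:4](C)=[C:7](\C)[CH:8]=[C:9]=O`. C4 carries a methyl group and a trimethylsilyl group, and it bears no hydrogen. It is bonded to C7 and to C9. C7 carries a methyl group of its own. C8 carries one hydrogen, and C9 is the carbonyl carbon, joined to its oxygen by a double bond. The ring as drawn has four atoms.

Now look to the right of the arrow. No ring is left there. A chain runs from C4 through C7 and C8 to C9, and C9 keeps its oxygen at the far end. C4 still holds the silyl group and the methyl group.

Compare the two sides bond by bond. C9-C4 breaks. C9-C8 rises to a double bond. C7-C4 rises to a double bond. C8-C7 drops to a single bond. These four are the whole list, and every group named above stays on the atom that carries it.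

The step drawn here, read from left to right, is an electrocyclic ring opening of a cyclobutenone to a vinylketene.

What could one say from the structures alone? The forecaster reasoned that the silyl group on C4 would turn outward as the ring opens. It reasoned that the group would donate into the breaking bond and keep clear of the ketene arm, but the idea of donation is probably mistaken: a silyl group in this position usually accepts electron density from the breaking bond. The forecaster concluded that the barrier should lie somewhat below that of the bare ring. The forecaster assumed that the bond breaking and the shift of the double bonds would proceed together. It judged that the energy change would be small. The forecaster concluded that the transition state should be central. The forecaster pictured one smooth hump on the path with nothing in between.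

Now for what the calculation holds. Energies are given in electronic energy at B3LYP-D3(BJ)/def2-SVP in the gas phase, unless something else is named, and a barrier is counted from the minimum at the reactant end of the path. By bond order is meant the Wiberg bond order in the IAO basis, by charge the IAO charge.

The bond to watch along the path is C9-C4. 1% into the stretch of the path in which the bonds change, the electronic energy at B3LYP-D3(BJ)/def2-SVP in the gas phase stands at 13.7 kcal/mol above the minimum at the reactant end of the path; C9-C4 is 1.65 Å long (bond order 0.85).

Go on to the top of the path. How high is it? The ring opening has a barrier in electronic energy above the minimum at the reactant end of the path at B3LYP-D3(BJ)/def2-SVP in the gas phase that comes to 30.7 kcal/mol. Beside it stands a barrier in electronic energy above the minimum at the reactant end of the path at ωB97M-V/def2-TZVP//B3LYP-D3(BJ)/def2-SVP in the gas phase that comes to 34.1 kcal/mol. On the height of the climb, the blind forecast of 24.0 kcal/mol for the barrier in electronic energy above the minimum at the reactant end of the path at B3LYP-D3(BJ)/def2-SVP in the gas phase came out 6.7 kcal/mol too low.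

Where does the transition state lie? The transition state lies at 60% of the stretch of the path in which the bonds change. For the breaking bond, C9-C4 reaches half of its change at 51% of that stretch. Now weigh the position of the saddle point: the blind forecast that the transition state would be central does not hold: judged by how far the bond changes have come, the transition state is late.

And the shape of the path? The forecast that the path would run in one stage holds: the path runs in one stage.

Look once more at the breaking bond, past the transition state. 95% into the stretch of the path in which the bonds change, the electronic energy at B3LYP-D3(BJ)/def2-SVP in the gas phase stands at 24.3 kcal/mol above the minimum at the reactant end of the path; C9-C4 is 2.50 Å long (bond order 0.12). The point at 95% of that stretch is not the path's end: its energy stands 20.8 kcal/mol above the minimum at the product end of the path. The calculation finds a 3.5 kcal/mol reaction energy in electronic energy between the minima at the two ends of the path at B3LYP-D3(BJ)/def2-SVP in the gas phase.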